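In `CC1[CH:3](O)[CH:1]1[OH:8]` a three-membered carbon ring carries a methyl group on one carbon and a hydroxyl group on each of the other two, C3 and C1. The hydroxyl group on C1 is the one that reacts: its oxygen is O8 and its hydrogen is H8. The partner `O=[C:2]=[O:9]` offers its carbon C2 and one of its oxygens, O9. The product `CC([CH:3](O)[C:2](=O)[OH:9])[CH:1]=[O:8]` is an open chain with an aldehyde group at C1 and a carboxylic acid group on C3, which keeps its own hydroxyl group. Reading the two sides against each other gives the list of changes. C3-C2 forms and O9-H8 forms, while the ring bond C3-C1 breaks and O8-H8 breaks. C1-O8 rises to a double bond, and C2-O9 drops to a single bond. All of this happens in the same step, and at the saddle point the reacting atoms C3, C2, O9, H8, O8 and C1 form a ring of six atoms. How high does this saddle point lie, and how much does the answer move when the energy is evaluated at another level on the structures already optimised? One convention is needed for the energies: unless something else is named, an energy here is an electronic energy at B3LYP-D3(BJ)/def2-SVP in the gas phase, and a barrier is counted from the separated molecules. For the level at which the structures were optimised, the calculation gives a barrier in electronic energy above the separated molecules at B3LYP-D3(BJ)/def2-SVP in the gas phase that comes to 24.5 kcal/mol. What does the same basis set give once the level is changed? The calculation then gives a barrier in electronic energy above the separated molecules at B3LYP/def2-SVP//B3LYP-D3(BJ)/def2-SVP in the gas phase that comes to 29.7 kcal/mol. As for the shift, set against B3LYP-D3(BJ)/def2-SVP, B3LYP/def2-SVP//B3LYP-D3(BJ)/def2-SVP raises the barrier, counted from the separated molecules, by 5.2 kcal/mol, both in electronic energy in the gas phase. The remaining level yields a barrier in electronic energy above the separated molecules at ωB97M-V/def2-TZVP//B3LYP-D3(BJ)/def2-SVP in the gas phase that comes to 33.9 kcal/mol. Here, set against B3LYP-D3(BJ)/def2-SVP, ωB97M-V/def2-TZVP//B3LYP-D3(BJ)/def2-SVP raises the barrier, counted from the separated molecules, by 9.3 kcal/mol, both in electronic energy in the gas phase.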